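`[CH2:9]=[N+:2]=[N-:3].COC(=O)[C:7]#[N:5]`

C9-C7 and N3-N5 have to be made in `[CH2:9]=[N+:2]=[N-:3].COC(=O)[C:7]#[N:5]>>COC(=O)[C:7]1=[N:5][N:3]=[N:2][CH2:9]1`: which other bonds change as drawn, and what sits at the reacting atoms?

The step drawn here, read from left to right, is a 1,3-dipolar cycloaddition of a diazo compound to a nitrile.

The left side holds two molecules. Diazomethane, `[CH2:9]=[N+:2]=[N-:3]`, is a chain of C9, N2 and N3, with a formal plus charge on the central N2 and a formal minus charge on the terminal N3. Methyl cyanoformate, `COC(=O)[C:7]#[N:5]`, has a cyano group with the triple bond C7-N5, and the ester group stands on C7. The right side holds one neutral molecule, `COC(=O)[C:7]1=[N:5][N:3]=[N:2][CH2:9]1`, with a ring of five atoms: C9, C7, N5, N3 and N2 in sequence. No drawn bond breaks outright. C9-N2 drops to a single bond, and C7-N5 is drawn as a double bond in the ring. C9 is a methylene end with two hydrogens. N3 and N5 carry no substituent.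

Electronic energies in the gas phase are used throughout; the geometries come from B3LYP-D3(BJ)/def2-SVP and stay the same at both levels; each reaction energy is taken between the separate, relaxed molecules of the two sides.

At B3LYP-D3(BJ)/def2-SVP this step's reaction energy is -16.8 kcal/mol; at B3LYP-D3(BJ)/def2-TZVP it is -13.7 kcal/mol; that is a shift of +3.1 kcal/mol.

For this class (63 counted steps), the shift has its median at +4.6 kcal/mol; +3.6 kcal/mol to +6.5 kcal/mol holds eight of ten; this step is among those counted and lies under that span.

With a further step of this class in hand, its reaction energy at B3LYP-D3(BJ)/def2-SVP plus 4.6 kcal/mol stands for the one at B3LYP-D3(BJ)/def2-TZVP, with a margin of 1.9 kcal/mol (how far that span reaches from its median); that margin is on the change of level alone.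

On this step: -16.8 kcal/mol plus 4.6 kcal/mol gives -12.2 kcal/mol; the calculation at B3LYP-D3(BJ)/def2-TZVP has -13.7 kcal/mol, a gap of 1.5 kcal/mol, inside the margin; a step beyond the span's end nearer the median can still lie inside the margin, which is the span's longer side. With the geometries unchanged, a better level, ωB97M-V/def2-TZVP, gives this step a reaction energy of -20.8 kcal/mol.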